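`C[C:3](C)=[N+:6](C(F)F)[BH3-:1]`

As drawn, two methyl groups sit on C3 and a difluoromethyl group sits on N6, next to B1, in the step `C[C:3](C)=[N+:6](C(F)F)[BH3-:1]>>C[CH:3](C)[N:6](C(F)F)[BH2:1]`. As drawn, from left to right, this step is a hydride shift from boron to carbon in the Lewis adduct of a borane and an imine. The step starts from the Lewis adduct of the borane and the imine, and the B-N bond stays; the saddle point and the path are computed here for that adduct alone, in the gas phase. In the reactant N6 bears a formal positive charge and B1 a formal negative charge; B1 holds three hydrogens, H1 among them, and C3 is joined to N6 by a double bond. On the product side the H1-C3 bond is new and the B1-H1 bond is gone, and C3-N6 drops to a single bond. The product is a neutral molecule with no formal charge on any atom: B1 holds two hydrogens, and N6 has three neighbours, namely B1, C3 and the carbon of the difluoromethyl group. C3 has four neighbours, the two methyl carbons, the former H1 and N6, and the group it heads on N6 is an isopropyl group. The geometries come from B3LYP-D3(BJ)/def2-SVP and stay the same at both levels; reaction energies are differences between the reactant and the product, each at its lowest located minimum; the energies are electronic, in the gas phase. For this step the calculation gives a reaction energy of -28.8 kcal/mol at B3LYP-D3(BJ)/def2-SVP and of -27.3 kcal/mol at B3LYP-D3(BJ)/def2-TZVP; that is a shift of +1.5 kcal/mol. Among the 90 steps counted for this class, the same change of level shifts the reaction energy by +1.3 kcal/mol in the median, by +0.9 kcal/mol to +1.6 kcal/mol in eight of ten; this step, one of those counted, lies inside that span. On a further step of the class, the reaction energy at B3LYP-D3(BJ)/def2-TZVP is estimated as the one at B3LYP-D3(BJ)/def2-SVP plus 1.3 kcal/mol, allowing 0.4 kcal/mol, as far as that span reaches from the median; the margin is on the shift between the two levels alone, not on how accurate either level is. This step by the rule: -28.8 kcal/mol plus 1.3 kcal/mol comes to -27.5 kcal/mol; at B3LYP-D3(BJ)/def2-TZVP the calculation gives -27.3 kcal/mol; the two values lie 0.2 kcal/mol apart, inside the margin.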